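Trust nothing that cannot be read off the structures. At the reactant end of the path stands `O=[CH:2]OC[C:5]#[N:6]`, every bond as drawn. C2 carries a doubly bonded oxygen, the hydrogen H2 and a second oxygen. That second oxygen is joined to a methylene carbon, the methylene carbon to C5, and C5 is triply bonded to N6. So C2 and N6 are the two ends of an open chain of five atoms.

At the other end of the path stands `O=[C:2]1OC[C-:5]=[NH+:6]1`. This product, as drawn, holds a five-membered ring. It also carries two formal charges, the negative one on C5 and the positive one on N6. Now set the two drawings side by side. Two bonds form, N6-H2 and C2-N6, and one breaks, C2-H2. C5-N6 is triple in one drawing and double in the other. H2 must therefore leave C2 for N6.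

Two drawings say what must change; they say nothing on when it changes, or on where along the path the energy peaks. Each of those claims has to be tested, and two conventions come first. Unless something else is named, an energy here is an electronic energy at B3LYP-D3(BJ)/def2-SVP in the gas phase, and a barrier is counted from the minimum at the reactant end of the path. Likewise, bond orders are Wiberg bond orders in the IAO basis.

Do these bonds change together, or one after the other? Along the path N6-H2 changes before C2-N6, and along the path C2-H2 changes before C2-N6. Along the path the bonds change in one stage. At what point of the stretch does each bond reach the middle of its change? N6-H2 reaches half of its change at 31% of the stretch of the path in which the bonds change; C2-H2 reaches half of its change at 31% of that stretch; C2-N6 reaches half of its change at 62% of that stretch.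

Where does the transition state lie? The transition state comes at 45% of that stretch. And what do C2, N6 and H2 show at that point? At 45% of the stretch of the path in which the bonds change the electronic energy at B3LYP-D3(BJ)/def2-SVP in the gas phase is 72.1 kcal/mol above the minimum at the reactant end of the path, with N6-H2 at 1.02 Å (bond order 0.80), C2-N6 at 2.22 Å (0.35), C2-H2 at 1.96 Å (0.06). Which has come further there, C2-N6 or the two bonds at H2? N6-H2 is further along than C2-N6 at the transition state, and C2-H2 is further along than C2-N6 at the transition state. How far have the bond changes come there on average? Judged by how far the bond changes have come at the transition state, 74% on average (under 40% early, over 60% late), the transition state is late; the per cent of the stretch says where it lies on the way, which is another measure.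

How high is this saddle point? In the calculation, the climb comes out as a barrier of 72.1 kcal/mol in electronic energy above the minimum at the reactant end of the path at B3LYP-D3(BJ)/def2-SVP in the gas phase. Beside it stands a barrier of 81.6 kcal/mol in electronic energy above the minimum at the reactant end of the path at ωB97M-V/def2-TZVP//B3LYP-D3(BJ)/def2-SVP in the gas phase.

What do C2-N6, N6-H2 and C2-H2 show further along the stretch? At 98% of the stretch of the path in which the bonds change the electronic energy at B3LYP-D3(BJ)/def2-SVP in the gas phase is 21.6 kcal/mol above the minimum at the reactant end of the path, with N6-H2 at 1.02 Å (bond order 0.88), C2-N6 at 1.66 Å (0.77), C2-H2 at 2.36 Å (0.00). Still, the point at 98% of that stretch is not the path's end: its energy stands 10.5 kcal/mol above the minimum at the product end of the path. The calculation finds a reaction energy in electronic energy between the minima at the two ends of the path at B3LYP-D3(BJ)/def2-SVP in the gas phase that comes to 11.1 kcal/mol.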